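The bonds to be made and broken can be read off the drawn reaction, `O=C1CC[N+:8](=[CH2:2])[N-:9]1.C/[N:1]=[CH:4]/CC(F)(F)F>>C[N:1]1[CH2:2][N:8]2CCC(=O)[N:9]2[C@@H:4]1CC(F)(F)F`. C2-N1 forms and N9-C4 forms; nothing is drawn as breaking outright, but C2-N8 drops to a single bond and N1-C4 drops to a single bond. As drawn, from left to right, this step is a 1,3-dipolar cycloaddition of an azomethine imine to an imine.

On the left, N8 carries the formal positive charge and N9 the formal negative charge of a five-membered ring, and C2 is the methylene end on N8. The partner has a methyl group on N1 and a trifluoroethyl group on C4. The product holds a second five-membered ring, which shares N8 and N9 with the first.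

The saddle point, exo in shape, and the minima on both sides were optimised at B3LYP-D3(BJ)/def2-SVP; each other level in this discussion is a single point on those geometries. How high is the barrier to this ring closure? How far does that number differ from level to level on the same structures? For this case, energies are given in electronic energy at B3LYP-D3(BJ)/def2-SVP in the gas phase and a barrier is counted from the separated molecules, unless something else is named.

Consider the differences ahead of the barriers. Take the level that keeps the basis set of the geometry's own level: from B3LYP-D3(BJ)/def2-SVP to B3LYP/def2-SVP//B3LYP-D3(BJ)/def2-SVP the barrier, counted from the separated molecules, rises by 9.8 kcal/mol; both barriers are in electronic energy in the gas phase. Two levels remain, each with a different functional and a different basis set. For the one, from B3LYP-D3(BJ)/def2-SVP to ωB97M-V/def2-TZVP//B3LYP-D3(BJ)/def2-SVP the barrier, counted from the separated molecules, rises by 3.9 kcal/mol; both barriers are in electronic energy in the gas phase. For the other, from B3LYP-D3(BJ)/def2-SVP to ωB97X-D/def2-TZVP//B3LYP-D3(BJ)/def2-SVP the barrier, counted from the separated molecules, rises by 6.1 kcal/mol; both barriers are in electronic energy in the gas phase.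

What, then, are the barriers themselves? The geometry's own level supplies a barrier of 7.9 kcal/mol above the separated molecules, in electronic energy at B3LYP-D3(BJ)/def2-SVP in the gas phase. Next in the same order stands a barrier of 17.7 kcal/mol above the separated molecules, in electronic energy at B3LYP/def2-SVP//B3LYP-D3(BJ)/def2-SVP in the gas phase. The third entry is a barrier of 11.8 kcal/mol above the separated molecules, in electronic energy at ωB97M-V/def2-TZVP//B3LYP-D3(BJ)/def2-SVP in the gas phase. The calculation closes the series with a barrier of 14.0 kcal/mol above the separated molecules, in electronic energy at ωB97X-D/def2-TZVP//B3LYP-D3(BJ)/def2-SVP in the gas phase.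

What remains is the energy between the two ends of the step, with the saddle point left aside. The geometry's own level assigns the step a reaction energy of -33.0 kcal/mol between the separate, relaxed molecules of the two sides, in electronic energy at B3LYP-D3(BJ)/def2-SVP in the gas phase. Beside it stands a reaction energy of -24.1 kcal/mol between the separate, relaxed molecules of the two sides, in electronic energy at B3LYP/def2-SVP//B3LYP-D3(BJ)/def2-SVP in the gas phase. The third value for the same structures is a reaction energy of -33.8 kcal/mol between the separate, relaxed molecules of the two sides, in electronic energy at ωB97M-V/def2-TZVP//B3LYP-D3(BJ)/def2-SVP in the gas phase. The series ends with a reaction energy of -31.7 kcal/mol between the separate, relaxed molecules of the two sides, in electronic energy at ωB97X-D/def2-TZVP//B3LYP-D3(BJ)/def2-SVP in the gas phase.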